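`COC(=O)c1ccc([CH:7]2[CH:9]=[CH:8][CH2:4][CH:2]=[CH:1]2)cc1>>COC(=O)c1ccc(-[c:7]2[cH:9][cH:8][cH:4][cH:2][cH:1]2)cc1.[H][H]`

`c1coc([CH:7]2[CH:9]=[CH:8][CH2:4][CH:2]=[CH:1]2)c1>>c1coc(-[c:7]2[cH:9][cH:8][cH:4][cH:2][cH:1]2)c1.[H][H]`

One class holds both reactions shown: taken from left to right as drawn, either one is a loss of dihydrogen from a cyclohexa-1,4-diene to an arene.

In the 4-(methoxycarbonyl)phenyl member and in the 2-furyl member alike, the left-hand side is a single molecule built on a six-membered carbon ring with two double bonds, C9-C8 and C2-C1. Between these stand two ring carbons that belong to neither double bond: C7, which carries H7 and the group that varies, and C4, which carries H4 and a second hydrogen. The right-hand side holds two molecules: a benzene ring and dihydrogen.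

The new bond is H7-H4. The bonds H7-C7 and C4-H4 break, which leaves C7 with no hydrogen on the right-hand side and C4 with one. Inside the ring, C7-C9, C7-C1, C8-C4 and C4-C2 gain double-bond character, while C9-C8 and C2-C1 lose theirs.

The one thing changed is the group on C7. In the 4-(methoxycarbonyl)phenyl member it is a benzene ring joined to C7 through one ring carbon, with a methyl ester on the ring carbon opposite. In the 2-furyl member it is a furan ring, five-membered with one oxygen, joined to C7 through the carbon next to that oxygen. On each side of each reaction the group sits directly on C7, an atom that gives up H7; C4, which gives up H4, lies across the ring from it.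

Neither the kind of energy nor the medium changes: each number is an electronic reaction energy in the gas phase; lower means more negative or less positive, and a lower member is named only where the two differ by more than 1.0 kcal/mol; structures are not part of the comparison: reactants and products are those optimised at B3LYP-D3(BJ)/def2-SVP for both levels; for both members the reaction energy is taken between the separate, relaxed molecules of the two sides, right-hand side less left-hand side.

For the reaction energy at M06-2X/def2-TZVP the calculation returns -3.8 kcal/mol for the 4-(methoxycarbonyl)phenyl member and -5.3 kcal/mol for the 2-furyl member; the difference comes to 1.5 kcal/mol, and the lower value belongs to the 2-furyl member.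

At ωB97M-V/def2-TZVP the reaction energy of the 4-(methoxycarbonyl)phenyl member is -1.7 kcal/mol and that of the 2-furyl member -3.0 kcal/mol: a difference of 1.3 kcal/mol, and the 2-furyl member lies lower.

The difference, the 2-furyl member's reaction energy less the 4-(methoxycarbonyl)phenyl member's, is itself a reaction energy: that of a formal exchange, the 2-furyl member's reaction run forwards and the 4-(methoxycarbonyl)phenyl member's run backwards.

As the level changes, the 4-(methoxycarbonyl)phenyl member's reaction energy shifts by +2.1 kcal/mol, the 2-furyl member's by +2.3 kcal/mol: the difference goes from -1.5 kcal/mol to -1.3 kcal/mol, a change of 0.2 kcal/mol.

The count for this class covers 107 pairs built from 71 reactions: by size, reaction energies shift by 1.5 kcal/mol in the median and differences change by 0.1 kcal/mol; eight in ten differences change by no more than 0.2 kcal/mol; a lower member can be named at M06-2X/def2-TZVP in 45 pairs: at ωB97M-V/def2-TZVP the same member is lower in 43, the other in none, and the call is too close in 2; the pairs counted for the class include this pair.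

For a pair of the class that was not counted, the difference at ωB97M-V/def2-TZVP can be put equal to the one at M06-2X/def2-TZVP, a rule that is off by 0.2 kcal/mol or less eight times out of ten; the lower member stays the lower in 43 of 45 pairs that can be ranked; a difference changes by 0.1 kcal/mol in the median, a reaction energy on its own shifts by 1.5 kcal/mol: at least twice as much; the 0.2 kcal/mol reflects how the differences scatter, not how accurate either level is.

Held against that rule, this pair's difference changes by 0.2 kcal/mol, within the rule's 0.2 kcal/mol; the ranking is the same both times: the 2-furyl member lies lower at M06-2X/def2-TZVP and at ωB97M-V/def2-TZVP.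

How often such an estimate holds was counted on some computed cases of the class; for further cases it may hold less often.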